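A: Take the five-membered ring of `CCO[C:1]1=[C:5](C#N)[C:10](=[O:9])[C:4](=[O:2])[O:7]1`. C1 carries the ethoxy group and C5 carries the cyano group, and these two carbons share the ring double bond. C10, bonded to C5, is a carbonyl carbon with O9. C4 is a second carbonyl carbon with O2, bonded to C10 on one side and to the ring oxygen O7 on the other.

B: So C4 is the atom to watch. What is the step as drawn?

A: The step is `CCO[C:1]1=[C:5](C#N)[C:10](=[O:9])[C:4](=[O:2])[O:7]1>>CCO[C:1]([C:5](C#N)=[C:10]=[O:9])=[O:7].[C-:4]#[O+:2]`. The step drawn here, read from left to right, is a loss of carbon monoxide from a furan-2,3-dione to an alpha-oxoketene.

B: Which bonds break?

A: O7-C4 breaks and C4-C10 breaks, so C4 leaves with O2 as carbon monoxide. The other fragment keeps C1, C5 and C10.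

B: What would one expect from the structures alone?

A: The forecaster reasoned that the ethoxy group and the cyano group would favour the process. It argued that breaking two bonds in a single transition state would still cost energy, and that charge separation at the saddle point would add to that cost.

B: And the sequence of the two bonds?

A: The forecaster judged that O7-C4 would be the polar, weakened bond and that C4-C10 would be the stronger one. It expected the carbon-oxygen bond to lengthen first.

B: And the shape of the path?

A: The transition state should lie roughly midway. The path should run in a single continuous stage with no hidden intermediate.

B: Then let us go along the path in the calculation.

A: Unless the sentence names something else, read every energy as electronic energy at B3LYP-D3(BJ)/def2-SVP in the gas phase and every barrier as measured from the minimum at the reactant end of the path. Bond orders are Wiberg bond orders in the IAO basis and charges are IAO charges.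

B: What do O7-C4 and C4-C10 look like near the reactant end?

A: 2% into the stretch of the path in which the bonds change, the electronic energy at B3LYP-D3(BJ)/def2-SVP in the gas phase stands at 4.0 kcal/mol above the minimum at the reactant end of the path; O7-C4 is 1.53 Å long (bond order 0.77), C4-C10 is 1.58 Å long (0.86).

B: Where does the transition state lie?

A: The transition state is reached at 51% of the stretch of the path in which the bonds change. The blind forecast that the transition state would be central does not hold: early or late is judged here by the bond orders: on average the two breaking bonds have come 69% of their way at the transition state (early under 40%, late over 60%), which makes it late; the place on the way, in per cent of the stretch, is a second measure.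

B: Do O7-C4 and C4-C10 change together or one after the other?

A: The blind forecast that O7-C4 would change before C4-C10 along the path holds: along the path C4-C10 lags behind O7-C4. O7-C4 is half changed at 21% of the stretch of the path in which the bonds change; C4-C10 is half changed at 46% of that stretch.

B: How high is the climb?

A: The calculation finds a 17.9 kcal/mol barrier at ωB97M-V/def2-TZVP//B3LYP-D3(BJ)/def2-SVP in the gas phase, in electronic energy, above the minimum at the reactant end of the path. Beside it stands a 19.4 kcal/mol barrier at B3LYP-D3(BJ)/def2-SVP in the gas phase, in electronic energy, above the minimum at the reactant end of the path. The blind forecast of 30.0 kcal/mol for the barrier in electronic energy above the minimum at the reactant end of the path at B3LYP-D3(BJ)/def2-SVP in the gas phase was 10.6 kcal/mol too high.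

B: How many stages does the path have?

A: The blind forecast that the path would run in one stage holds: the path has a single stage.

B: And O7-C4 and C4-C10 near the close of the stretch?

A: 99% into the stretch of the path in which the bonds change, the electronic energy at B3LYP-D3(BJ)/def2-SVP in the gas phase stands at 15.6 kcal/mol above the minimum at the reactant end of the path; O7-C4 is 2.53 Å long (bond order 0.06), C4-C10 is 2.71 Å long (0.05). The path goes on beyond the point at 99% of that stretch: the energy there is still 5.0 kcal/mol above the minimum at the product end of the path. The step has a reaction energy of 10.6 kcal/mol at B3LYP-D3(BJ)/def2-SVP in the gas phase, in electronic energy, between the minima at the two ends of the path. On the same geometries the more reliable ωB97M-V/def2-TZVP gives this step a reaction energy of +3.4 kcal/mol.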